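`C[Si](C)(C)O[C:8]1=[C:2](C)[CH2:11][CH:4]=[CH:7][CH2:6]1`

Start with the groups on and beside the two ring methylene carbons, C6 and C11, which stand opposite each other across the ring. C6 is bonded to C8, which bears the trimethylsilyl ether oxygen, and to C7, an alkene carbon. C11 is bonded to C2, which bears the methyl group, and to C4, also an alkene carbon. The step as drawn: `C[Si](C)(C)O[C:8]1=[C:2](C)[CH2:11][CH:4]=[CH:7][CH2:6]1>>C[Si](C)(C)O[c:8]1[c:2](C)[cH:11][cH:4][cH:7][cH:6]1.[H][H]`. As drawn, from left to right, this step is a loss of dihydrogen from a cyclohexa-1,4-diene to an arene. The reactant has its two double bonds at C8-C2 and C4-C7. C6 gives up H6 and C11 gives up H11: C6-H6 breaks, C11-H11 breaks, and H6-H11 forms, so the two hydrogens leave as one molecule of dihydrogen. C6-C8, C6-C7, C2-C11 and C11-C4, single as drawn in the reactant, gain double-bond character. C8-C2 and C4-C7, double as drawn in the reactant, become ring bonds of the arene. What is new in the product is that arene ring, with C6 and C11 now bearing one hydrogen each. Both barriers are electronic energies in the gas phase, counted from the reactant at its lowest located minimum, on geometries from B3LYP-D3(BJ)/def2-SVP. Between B3LYP-D3(BJ)/def2-SVP and B3LYP-D3(BJ)/def2-TZVP this step's barrier moves by +0.6 kcal/mol: from 47.5 kcal/mol to 48.1 kcal/mol. Eight of ten of the 100 steps of its class computed alike show a move between +0.2 kcal/mol and +0.6 kcal/mol, with a median of +0.4 kcal/mol: this step lies at the upper edge of that span. To estimate the barrier at B3LYP-D3(BJ)/def2-TZVP of a next step computed alike, take its barrier at B3LYP-D3(BJ)/def2-SVP, add the median of the class and keep 0.2 kcal/mol as allowance; eight of ten or more of the counted steps lay inside. With nothing added this step's barriers at B3LYP-D3(BJ)/def2-SVP and at B3LYP-D3(BJ)/def2-TZVP lie 0.6 kcal/mol apart; the sum with the median, 47.9 kcal/mol, is 0.2 kcal/mol off, within the allowance. This step is one of the 100 steps counted.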